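The reaction `CC(=O)c1ccc([C:2](=[S:9])[O:6][c:7]2ccccc2)cc1>>CC(=O)c1ccc([C:2]([S:9][c:7]2ccccc2)=[O:6])cc1` requires one new bond, C7-S9, and the loss of one bond, C7-O6. As drawn, from left to right, this step is a 1,3 shift of an aryl group from oxygen to sulfur in O-aryl thiono compounds. The reactant is a thiono ester of a substituted benzoic acid. Its central carbon, C2, is bound to three atoms: S9, O6 and a carbon of a benzene ring. S9 is a terminal thiocarbonyl sulfur with C2 as its sole neighbour. O6 bridges C2 and C7, and C7 is a carbon of a phenyl ring that bears no other substituent. The benzene ring on C2 carries an acetyl group para to C2. The product is a thioester. In it, S9 bridges C2 and C7, and O6 is a terminal carbonyl oxygen with C2 as its sole neighbour. O6-C2 rises to a double bond, and C2-S9 drops to a single bond. Both molecules are neutral as drawn, with a formal charge on none of their atoms. C2 bears no hydrogen in either molecule. C7 bears none either: its neighbours are O6 and two ring carbons in the reactant, S9 and two ring carbons in the product. The product holds two carbonyl groups on one benzene ring, para to each other: the acetyl ketone and the thioester carbonyl at C2. All energies are electronic energies in the gas phase; one set of geometries, optimised at B3LYP-D3(BJ)/def2-SVP, serves both levels; reaction energies are differences between the reactant and the product, each at its lowest located minimum. For this step the calculation gives a reaction energy of -9.1 kcal/mol at B3LYP-D3(BJ)/def2-SVP and of -10.9 kcal/mol at ωB97M-V/def2-TZVP: the reaction energy shifts by -1.8 kcal/mol. Among the 253 steps counted for this class, the median shift is -1.4 kcal/mol, with eight of ten between -1.9 kcal/mol and -1.0 kcal/mol; this step is among those counted and lies inside that span. With a further step of this class in hand, take 1.4 kcal/mol off its reaction energy at B3LYP-D3(BJ)/def2-SVP to estimate the one at ωB97M-V/def2-TZVP, usually to within 0.5 kcal/mol, as far as that span reaches from the median; such a margin covers the move from one level to the other and says nothing of the error left at the second. This step by the rule: -9.1 kcal/mol less 1.4 kcal/mol comes to -10.5 kcal/mol, where ωB97M-V/def2-TZVP gives -10.9 kcal/mol, a gap of 0.4 kcal/mol, inside the margin; taken over unchanged, the value at B3LYP-D3(BJ)/def2-SVP would lie 1.8 kcal/mol from the one at ωB97M-V/def2-TZVP.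

How often such an estimate holds was counted on some computed cases of the class; for further cases it may hold less often.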